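Note to self: one saddle point, several barriers, keep them apart. The step: `Fc1c(F)c(F)c([N:6]=[N+:4]=[N-:9])c(F)c1F.COC(=O)C[C:1]#[CH:2]>>COC(=O)C[c:1]1[n:6](-c2c(F)c(F)c(F)c(F)c2F)[n:4][n:9][cH:2]1`. On the left, N6 is the azide nitrogen bonded to a pentafluorophenyl ring, N4 is the central nitrogen and N9 is the terminal one. In the alkyne, C2 is the end carbon and carries a hydrogen, while C1 carries a methylene group that leads on to a methyl ester. On the right, N6 is bonded to C1 and N9 to C2. So N6-C1 and N9-C2 are the two new bonds, and the nitrogen with the fluorinated ring ends up next to the carbon with the ester side chain. The product's ring has five members, three nitrogens and two carbons.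

As drawn, from left to right, this step is a 1,3-dipolar cycloaddition of an azide to an alkyne.

How high is the way up to the saddle point? From where does the count start, and how much does the answer move when the same structures go to other levels?

Convention for these notes: here the level is ωB97M-V/def2-TZVP//B3LYP-D3(BJ)/def2-SVP in the gas phase, energies are told in electronic energy and a barrier is measured from the separated molecules, save where something else is named. For the climb to the saddle point the calculation finds a barrier that comes to 14.6 kcal/mol in electronic energy above the separated molecules at ωB97M-V/def2-TZVP//B3LYP-D3(BJ)/def2-SVP in the gas phase. A second starting point stands at the reactant end of the path, where azide and alkyne form a complex. The same saddle point now carries a barrier that comes to 23.4 kcal/mol in electronic energy above the complex of the two partners at ωB97M-V/def2-TZVP//B3LYP-D3(BJ)/def2-SVP in the gas phase.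

How far apart do the two starting points lie? Counted from the complex of the two partners the barrier in electronic energy at B3LYP-D3(BJ)/def2-SVP in the gas phase is 12.5 kcal/mol higher than counted from the separated molecules. Keep basis-set superposition in mind: with a double-zeta basis, partners that sit close use each other's basis functions, so the complex and the saddle point both come out a few kcal/mol too low relative to the separated molecules.

Next question: what do other levels make of the same geometries? Level after level on the same structures (the saddle point and the minima on both sides, from B3LYP-D3(BJ)/def2-SVP), the barrier in electronic energy above the separated molecules in the gas phase reads 7.2 kcal/mol at B3LYP-D3(BJ)/def2-SVP, 17.7 kcal/mol at B3LYP/6-31G(d), 5.8 kcal/mol at B3LYP-D3(BJ)/6-31G(d), 14.3 kcal/mol at M06-2X/6-311+G(d,p) and 14.6 kcal/mol at ωB97M-V/def2-TZVP.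

Each of these can be held against the level that produced the geometries, one at a time. Taking them in turn, from B3LYP-D3(BJ)/def2-SVP to B3LYP/6-31G(d)//B3LYP-D3(BJ)/def2-SVP the barrier, counted from the separated molecules, rises by 10.5 kcal/mol; both barriers are in electronic energy in the gas phase. Next, from B3LYP-D3(BJ)/def2-SVP to B3LYP-D3(BJ)/6-31G(d)//B3LYP-D3(BJ)/def2-SVP the barrier, counted from the separated molecules, falls by 1.4 kcal/mol; both barriers are in electronic energy in the gas phase. And for the third comparison, from B3LYP-D3(BJ)/def2-SVP to M06-2X/6-311+G(d,p)//B3LYP-D3(BJ)/def2-SVP the barrier, counted from the separated molecules, rises by 7.1 kcal/mol; both barriers are in electronic energy in the gas phase.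

Last, where the step leads. The step has a -65.6 kcal/mol reaction energy in electronic energy between the minima at the two ends of the path at ωB97M-V/def2-TZVP//B3LYP-D3(BJ)/def2-SVP in the gas phase. The step shows a -62.0 kcal/mol reaction energy in electronic energy between the minima at the two ends of the path at B3LYP-D3(BJ)/def2-SVP in the gas phase.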